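Student: Given `CO[c:2]1o[cH:9][cH:4][cH:3]1.FC[CH:8]=[O:5]>>CO[C@:2]12O[C@H:9]([CH:4]=[CH:3]1)[O:5][C@H:8]2CF`, how high is the barrier, and what does the transition state look like?

Tutor: On seeing the structures, the forecaster thought that the methoxy group on C2 should donate into the ring and, mistakenly, that this should make C2 its most nucleophilic end, when that end is in fact the far carbon, C9. The forecaster reasoned that the ring oxygen should reinforce that donation. C8 was expected to be the electrophilic end of the aldehyde, sharpened by the fluoromethyl group next to it. C9 was wrongly thought, following from the mistake about C2, to be a less activated carbon, and O5 was thought to be only weakly nucleophilic. The forecaster pictured C2-C8 as well formed at the saddle point and C9-O5 as noticeably longer. The forecaster concluded that a well-formed C2-C8 and an incomplete C9-O5 would balance out to a central transition state. The height of the barrier needed a second line of thought. The forecaster argued that the ring would pay a penalty for acting as a diene. Carbonyl groups were expected to be reluctant partners with no acid to help. The forecaster judged that the methoxy group would offset these costs only in part. The forecaster inferred a firm value for the barrier from these costs.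

Now let us read the structures as drawn, one atom at a time.

The step drawn here, read from left to right, is a hetero-Diels-Alder reaction of a diene with a heterodienophile.

Partner A is `CO[c:2]1[cH:3][cH:4][cH:9]o1`, which bears C2, C3, C4 and C9, and partner B is `[O:5]=[CH:8]CF`, which bears O5 and C8.

In partner A the ring oxygen links C2 and C9, C3 and C4 complete the five-membered ring, and C2 carries the methoxy group. In partner B, C8 is double-bonded to O5 and carries the fluoromethyl group. Two bonds form, C2-C8 and C9-O5. The product is `CO[C@:2]12[CH:3]=[CH:4][C@H:9]([O:5][C@H:8]1CF)O2`. Reading it against the reactants, C3-C4 rises to a double bond, while C2-C3, C4-C9 and C8-O5 each drop to a single bond. The reacting atoms form a ring of six atoms at the transition state, which is exo.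

With that picture in hand, we can turn to the calculation, where the path runs in one stage.

Take the carbon-carbon bond first. The optimised saddle point has C2-C8 measuring 1.93 Å at the transition state. The forecast of 2.05 Å for C2-C8 turned out 0.12 Å too long, which counts as a hit.

The new bond to oxygen comes next, and the same structure has C9-O5 measuring 1.95 Å. The forecast of 2.40 Å for C9-O5 turned out 0.45 Å too long.

For comparison, the path ends with C2-C8 measuring 1.59 Å at the product end of the path and C9-O5 measuring 1.45 Å.

Lengths are one measure of progress, and electron counts between atoms are another. For these, by bond order is meant the Wiberg bond order in the IAO basis, by charge the IAO charge, at B3LYP-D3(BJ)/def2-SVP. The two new bonds show C2-C8 with a bond order of 0.53 at the transition state and C9-O5 with a bond order of 0.40. Around the ring of partner A the calculation has C3-C4 with a bond order of 1.62, C2-C3 with a bond order of 1.14 and C4-C9 with a bond order of 1.23. Partner B shows C8-O5 with a bond order of 1.33. C2-C8 has covered 59% of the way to its product bond order, and C9-O5 has covered 44% of the way to its product bond order. The two forming bonds have made 51% of their change in bond order on average, with a synchronicity of 0.86 at the transition state. The blind forecast that the transition state would be central holds: the transition state is central.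

Now look at what passes between the molecules: partner A has given up 0.31 e of charge at the transition state, and partner B has taken up 0.31 e of charge at the transition state. Turning to the frontier orbitals, the gap from the HOMO of partner A to the LUMO of partner B at B3LYP-D3(BJ)/def2-SVP, 4.3 eV, is smaller than the gap from the HOMO of partner B to the LUMO of partner A at B3LYP-D3(BJ)/def2-SVP, 8.1 eV.

That brings us to the energies. For these, unless something else is named, barriers are counted from the separated molecules and given in electronic energy, in the gas phase, at ωB97X-D/def2-TZVP//B3LYP-D3(BJ)/def2-SVP. Bending each molecule into its saddle-point form has a price, and here the electronic distortion energy of partner A at B3LYP-D3(BJ)/def2-SVP in the gas phase, 31.1 kcal/mol, is larger than that of partner B, 19.5 kcal/mol. The 31.1 kcal/mol of electronic energy to distort partner A, the 19.5 kcal/mol of electronic energy to distort partner B and the electronic interaction energy of -30.4 kcal/mol between them add up to the barrier of 20.2 kcal/mol in electronic energy above the separated molecules at B3LYP-D3(BJ)/def2-SVP in the gas phase. Across the whole step the calculation has a reaction energy that comes to 1.4 kcal/mol between the separate, relaxed molecules of the two sides, in electronic energy at ωB97X-D/def2-TZVP//B3LYP-D3(BJ)/def2-SVP in the gas phase.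

For the height you asked about, keeping the structures of the saddle point and of the minima on both sides as B3LYP-D3(BJ)/def2-SVP gave them, the barrier in electronic energy above the separated molecules in the gas phase is 20.2 kcal/mol at B3LYP-D3(BJ)/def2-SVP, 25.3 kcal/mol at B3LYP-D3(BJ)/def2-TZVP, 19.2 kcal/mol at M06-2X/6-31G(d), 24.1 kcal/mol at M06-2X/def2-TZVP and 27.0 kcal/mol at ωB97X-D/def2-TZVP. The blind forecast of 25.0 kcal/mol for the barrier in electronic energy above the separated molecules at ωB97X-D/def2-TZVP//B3LYP-D3(BJ)/def2-SVP in the gas phase turned out 2.0 kcal/mol too low, which counts as a hit. With the geometries unchanged, a better level, ωB97M-V/def2-TZVP, gives this step a barrier of 23.4 kcal/mol and a reaction energy of -3.6 kcal/mol. In electronic energy the step is therefore downhill, not uphill.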